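`C[C:6]1=[CH:7][S:2][C@@H:1]1Br`

Note to self, groups at the reacting atoms: bromine and one hydrogen sit on C1, a methyl group sits on C6, and C7 carries one hydrogen, all as drawn in `C[C:6]1=[CH:7][S:2][C@@H:1]1Br>>C/[C:6]([CH:7]=[S:2])=[CH:1]\Br`. As drawn, from left to right, this step is a four-electron ring opening of a 2H-thiete. The reactant is a four-membered ring in which S2 bridges C1 and C7, with the ring's carbon-carbon double bond between C7 and C6 and a single bond from C6 to C1. C1 is a stereocentre as drawn. S2-C1 breaks, and the ring opens. In the open-chain product, S2-C7 rises to a double bond, giving a thioaldehyde end; C6-C1 rises to a double bond, making C1 an alkene carbon that bears bromine and hydrogen; and C7-C6 drops to a single bond. Geometries from B3LYP-D3(BJ)/def2-SVP; on them electronic energies in the gas phase, barriers from the reactant at its lowest located minimum. This step's barrier is 26.0 kcal/mol at M06-2X/def2-TZVP and 26.6 kcal/mol at ωB97M-V/def2-TZVP: it moves by +0.6 kcal/mol. In its class 106 steps are computed alike, median move 0.0 kcal/mol; eight of ten moves range from -0.2 kcal/mol to +0.6 kcal/mol: this step lies at the upper edge of that span. A small median move, 0.0 kcal/mol: the allowance is what to mind; on a next step computed alike the M06-2X/def2-TZVP barrier and the class's median together estimate the barrier that ωB97M-V/def2-TZVP would give, allowance 0.6 kcal/mol: for eight of ten or more of the counted steps the allowance was enough. This step's own barriers, 26.0 kcal/mol at M06-2X/def2-TZVP and 26.6 kcal/mol at ωB97M-V/def2-TZVP, differ by 0.6 kcal/mol; once the median is added the distance is 0.6 kcal/mol (the sum: 26.0 kcal/mol): within the allowance. This step belongs to the 106 steps counted.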